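The step is drawn as `CC(C)C/[N:8]=[C:3](\C)[O:5][C:6](C)=O>>CC(C)C[N:8]([C:6](C)=O)[C:3](C)=[O:5]`: `CC(=O)O/C(C)=N/CC(C)C` on the left, `CC(=O)N(CC(C)C)C(C)=O` on the right.

As drawn, from left to right, this step is a Mumm rearrangement.

Which groups sit at the reacting atoms on the left? N8 bears an isobutyl group through that group's methylene end. C3 bears a methyl group. O5 bridges C3 and C6, and C6 is the carbonyl carbon of an acetyl group. The left molecule is an isoimide, with a double bond between C3 and N8 and the acetyl group on oxygen.

What stands at the same atoms on the right? The right molecule is an imide. N8 is the nitrogen of two acetyl groups, and it carries the isobutyl group as well. One of these acetyl groups has C3 as its carbonyl carbon, with O5 as its carbonyl oxygen; the other has C6 as its carbonyl carbon. Each side is one molecule, and the two are isomers.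

Which bonds are new and which are gone? N8-C6 forms, joining the nitrogen to the carbonyl carbon of the acetyl group. O5-C6 breaks, which leaves O5 bound to C3 alone. C3-O5 rises to a double bond. C3-N8 drops to a single bond.

Both reaction energies are taken between the reactant and the product, each at its lowest located minimum, the reactant side's energy being taken off the product side's; the class is one in which one molecule becomes another; a single level serves throughout, B3LYP-D3(BJ)/def2-SVP in the gas phase, for geometries and harmonic frequencies too; free energies are for ideal gases at 298.15 K, each species at 1 atm.

This step's reaction energy: -17.6 kcal/mol in electronic energy, -15.6 kcal/mol in free energy; the correction is +2.0 kcal/mol.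

+1.3 kcal/mol is the entropy term by itself: with the count of molecules unchanged, translation carries over and rotation nearly so; the rest of the correction, +0.7 kcal/mol, is zero-point energy and thermal enthalpy.

Leaving the class aside and counting all 14,077 computed steps in which one molecule becomes another, none larger than 26 non-hydrogen atoms, the corrections have their median at 0.0 kcal/mol; -1.7 kcal/mol to +2.8 kcal/mol holds four in five; so a step of no known class is estimated by its electronic reaction energy unchanged, with 2.8 kcal/mol as the margin.

Within the class, over 147 counted steps, the correction has its median at +1.7 kcal/mol; +1.0 kcal/mol to +2.3 kcal/mol holds four of five; the step told here stands inside that range.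

The class's rule gives a further step's reaction energy in free energy as its electronic reaction energy plus 1.7 kcal/mol, give or take 0.7 kcal/mol (how far that range reaches from its median); the margins told here describe the correction's spread, not the reaction energy's accuracy.

On this step the coarser rule adds nothing: -17.6 kcal/mol against -15.6 kcal/mol computed, 2.0 kcal/mol apart, inside the coarser rule's margin of 2.8 kcal/mol.

With the class known, -17.6 kcal/mol plus 1.7 kcal/mol comes to -15.9 kcal/mol, which leaves 0.3 kcal/mol to the computed -15.6 kcal/mol, inside the class's margin of 0.7 kcal/mol; here the class's rule comes nearer.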